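`C/[N+:3]([O-:8])=[CH:1]/c1ccc(Cl)cc1.[CH:4]#[CH:7]>>C[N:3]1[O:8][CH:7]=[CH:4][C@@H:1]1c1ccc(Cl)cc1`

`CC(=O)/[CH:1]=[N+:3](/C)[O-:8].[CH:4]#[CH:7]>>CC(=O)[C@@H:1]1[N:3](C)[O:8][CH:7]=[CH:4]1`

Taken from left to right as drawn, each of the two reactions is a 1,3-dipolar cycloaddition of a nitrone to an alkyne.

What stays the same in both reactions is the acetylene partner and the core of the nitrone. On the left-hand side of each reaction stand two molecules: acetylene, with its triple bond C4-C7, and a nitrone with a methyl group on N3, a double bond C1-N3, a positive charge on N3 and a negative charge on O8. On the right-hand side stands one molecule, built around a five-membered ring of C1, N3, O8, C7 and C4. That ring holds two bonds that the left-hand side lacks: C1-C4 and O8-C7 form. C1-N3 drops to a single bond, C4-C7 is a double bond on the right-hand side, and the charges on N3 and O8 are gone. The one group that changes sits on C1. In the 4-chlorophenyl member C1 carries a benzene ring with a chlorine opposite the point of attachment; in the acetyl member it carries a carbonyl carbon bearing a methyl group. On both sides of each reaction the group stands on C1, an atom whose bonds change. The chlorine of the one member and the carbonyl oxygen of the other lie further off.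

The structures of reactants and products were optimised once, at B3LYP-D3(BJ)/def2-SVP, and both levels use them; the four reaction energies are electronic energies, computed for the gas phase; a difference of 1.0 kcal/mol or less is too close to call; above that, the lower reaction energy is the more negative or less positive one; for both members the reaction energy is taken between the separate, relaxed molecules of the two sides, right-hand side less left-hand side.

For the reaction energy at B3LYP-D3(BJ)/def2-SVP the calculation returns -44.7 kcal/mol for the 4-chlorophenyl member and -48.0 kcal/mol for the acetyl member: a difference of 3.3 kcal/mol, and the acetyl member lies lower.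

At ωB97M-V/def2-TZVP the reaction energy of the 4-chlorophenyl member is -46.7 kcal/mol and that of the acetyl member -50.4 kcal/mol: a difference of 3.7 kcal/mol, and the acetyl member lies lower.

The difference, the acetyl member's reaction energy less the 4-chlorophenyl member's, is what a formal exchange would cost or give: the acetyl member's reaction forwards together with the 4-chlorophenyl member's backwards.

Putting ωB97M-V/def2-TZVP in place of B3LYP-D3(BJ)/def2-SVP shifts the 4-chlorophenyl member's reaction energy by -2.0 kcal/mol and the acetyl member's by -2.4 kcal/mol; with its sign, the difference is -3.3 kcal/mol before and -3.7 kcal/mol after the change, 0.4 kcal/mol apart.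

In this class, where 474 pairs of 451 reactions are counted, 0.7 kcal/mol is the median size of a difference's change, 1.0 kcal/mol that of a reaction energy's shift; in eight pairs out of ten the change is 1.9 kcal/mol or less; a lower member can be named at B3LYP-D3(BJ)/def2-SVP in 310 pairs: at ωB97M-V/def2-TZVP the same member is lower in 280, the other in 1, and the call is too close in 29; this pair was itself counted for the class.

Looking ahead to the next pair of this class, the difference at B3LYP-D3(BJ)/def2-SVP is kept as the estimate at ωB97M-V/def2-TZVP, with 1.9 kcal/mol either way covering eight cases out of ten; of the 310 ranked pairs the ranking survives in 280; for a single reaction energy the median shift is 1.0 kcal/mol: above a difference's 0.7 kcal/mol, yet under twice that; the 1.9 kcal/mol reflects how the differences scatter, not how accurate either level is.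

This pair's own difference changes by 0.4 kcal/mol between the two settings, within the rule's 1.9 kcal/mol; the ranking is the same both times: the acetyl member lies lower at B3LYP-D3(BJ)/def2-SVP and at ωB97M-V/def2-TZVP.

How often such an estimate holds was counted on some computed cases of the class; for further cases it may hold less often.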